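The forecaster thought at once of an ethyl group that would have to hold on to two atoms of one chain. What can be read from the structures themselves? The reactant is `C[CH2:9][O:5][NH:4][N:6]=O` and the product is `C[CH2:9][N+:6](=O)[NH:4][O-:5]`. C9 is bonded to O5 in the reactant and to N6 in the product. C9-O5 breaks and C9-N6 forms. O5 and N6 are both bonded to N4 on either side of the reaction, so the reacting atoms C9, O5, N4 and N6 make a ring of four atoms at the saddle point. In the product as drawn, N6 carries a formal positive charge and O5 a formal negative one.

How was the height of the barrier to be guessed from that? The forecaster reasoned that a shift of this kind would lack a good orbital arrangement for a tight geometry. It reasoned that the ethyl group should therefore look like an incipient cation or radical above the remaining fragment. The forecaster argued that a primary carbon would do little to stabilise such character, and that the gas phase would offer no help with separating charge. The forecaster expected a barrier set by that picture.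

And the geometry? The forecaster assumed that the product should be somewhat above the reactant in energy or close to it, so that the transition state would be central. It expected both partial bonds to C9 to be stretched beyond their normal lengths, with the forming bond expected to be slightly the longer of the two.

What has to be known first is where C9 stands at the saddle point. The calculation gives lengths of 2.28 Å for C9-N6 and 2.21 Å for C9-O5 at the transition state. Lengths alone do not say how much bonding remains, and for that a definition is needed: the charges are IAO charges and the bond orders are of Wiberg's kind, in the IAO basis, at B3LYP-D3(BJ)/def2-SVP on the data set's geometries. With it, the calculation gives a bond order of 0.29 for C9-N6 at the transition state and a bond order of 0.34 for C9-O5. On how far each has come: C9-N6 has made 31% of its change in bond order, and C9-O5 has made 64% of its change in bond order. On the two set side by side: C9-O5 is further along than C9-N6 at the transition state. The calculation also gives on average the two forming and breaking bonds stand at 47% of their change in bond order at the transition state. Where does the charge sit? The calculation finds a charge of -0.08 e on C9 and a charge of -0.47 e on O5.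

Now the energies, and with them the question of what they are counted in: energies are given in electronic energy at B3LYP-D3/TZVP in the gas phase, unless something else is named, and a barrier is counted from the reactant as the data set optimised it on its own. The energies are the RGD1 data set's own, at B3LYP-D3/TZVP; the set assigned the saddle point to this reaction with a trained classifier and reports no path followed from it at a DFT level; bond orders and charges are ours, at B3LYP-D3(BJ)/def2-SVP on the data set's geometries. The calculation gives a barrier of 52.3 kcal/mol in electronic energy at B3LYP-D3/TZVP in the gas phase (above the reactant as the data set optimised it on its own). How do the two sides compare? The calculation gives a reaction energy of 3.8 kcal/mol in electronic energy at B3LYP-D3/TZVP in the gas phase (between the molecules of the two sides, each as the data set optimised it on its own). For the back reaction it gives a 48.5 kcal/mol reverse barrier in electronic energy at B3LYP-D3/TZVP in the gas phase (above the product as the data set optimised it on its own).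

That leaves the guesses, one at a time. On the height: the blind forecast of 42.0 kcal/mol for the barrier in electronic energy at B3LYP-D3/TZVP in the gas phase (above the reactant as the data set optimised it on its own) came out 10.3 kcal/mol too low. On the forming bond: the blind forecast of 2.12 Å for C9-N6 at the transition state came out 0.16 Å too short. On the breaking bond: the forecast of 2.02 Å for C9-O5 came out 0.19 Å too short. On the position of the saddle point: the blind forecast that the transition state would be central holds: the transition state is central.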